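`C=[C:2]=[CH2:3].N[CH2:4][CH2:1]O`

The ring in which the bonds change is the ring of the reacting atoms at the saddle point, six atoms in the order C2, C3, H1, C1, C4, H4, and the reaction as drawn is `C=[C:2]=[CH2:3].N[CH2:4][CH2:1]O>>C=[CH:2][CH3:3].N/[CH:4]=[CH:1]\O`. The bonds that change in this step: two carbon-hydrogen bonds form, two carbon-hydrogen bonds break, a carbon-carbon single bond becomes a double bond and a carbon-carbon double bond becomes a single bond; the members of its class, steps that start from two molecules, drawn from a public data set and recomputed here, share this pattern. The sorting looks at the changing bonds and at which of them share an atom, at nothing beyond in the molecules; the members hold up to 10 non-hydrogen atoms. One partner is allene, `C=[C:2]=[CH2:3]`: three carbons in a row, joined by two double bonds. C2 is the central carbon and bears no hydrogen. C3 is a terminal methylene carbon with two hydrogens, and the other terminal methylene carries no label. The second partner is ethanolamine, `N[CH2:4][CH2:1]O`, a two-carbon chain. C4 bears the amino group and two hydrogens, one of them H4. C1 bears the hydroxyl group and two hydrogens, one of them H1. Both hydrogens of the account come from the chain and end on allene: H1-C1 breaks and C3-H1 forms, while H4-C4 breaks and C2-H4 forms. C1-C4 rises to a double bond, and C3-C2 drops to a single bond. What is new on the allene side is propene, `C=[CH:2][CH3:3]`, where C3 is a methyl carbon and C2 bears the former H4. What is new on the chain side is `N/[CH:4]=[CH:1]\O`, where C4 bears the amino group and one hydrogen, C1 bears the hydroxyl group and one hydrogen, and the two groups stand cis across the new double bond as drawn. The two barriers are taken from the separated molecules; one level serves throughout, B3LYP-D3(BJ)/def2-SVP, for geometries and harmonic frequencies too; free energies are for ideal gases at 1 atm each, 298.15 K; in this class two molecules meet at the saddle point. Zero-point energy, thermal enthalpy and entropy all change on the way up; the first two changes, and minus the temperature times the third, make the electronic barrier a free energy of activation. A correction of +7.7 kcal/mol leads from this step's barrier of 40.1 kcal/mol in electronic energy to 47.8 kcal/mol in free energy. By itself the entropy term is +11.5 kcal/mol: two molecules that moved freely are one unit at the saddle point, and that motion is now vibration. Over 74 counted steps of the class: a median correction of +8.1 kcal/mol, +7.2 kcal/mol to +9.0 kcal/mol for four in five; this step's correction lies inside that range. On a further step of the class add 8.1 kcal/mol to the electronic barrier and keep a margin of 0.9 kcal/mol: that held in at least four of five counted steps. Applied here the rule yields 48.2 kcal/mol, the calculation 47.8 kcal/mol; that leaves 0.4 kcal/mol, which is inside the margin. On the same geometries the more reliable ωB97M-V/def2-TZVP gives this step an electronic barrier of 50.8 kcal/mol.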